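Start with the groups. In `CC[N+:1](=[CH2:4])[O-:9]` the nitrogen N1 carries an ethyl group and a formal positive charge. It is doubly bonded to the methylene end C4 and singly bonded to O9, which carries a formal negative charge. In `Fc1ccccc1[C:2]#[CH:8]` the triple bond joins C8, a terminal carbon with one hydrogen, to C2, which bears a phenyl ring with a fluorine atom on the ring carbon next to the point of attachment.

What do the two molecules make? The product as drawn is `CC[N:1]1[CH2:4][CH:8]=[C:2](c2ccccc2F)[O:9]1`. Its five-membered ring runs through N1, C4, C8, C2 and O9. C4-C8 and O9-C2 are the two new bonds, C4-N1 drops to a single bond, and C8-C2 is a double bond in the product. The ethyl group stays on N1 and the fluorinated ring stays on C2. The step drawn here, read from left to right, is a 1,3-dipolar cycloaddition of a nitrone to an alkyne.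

Where was the geometry found? The saddle point, where the reacting atoms form a ring of five atoms, and the minima on both sides were optimised at B3LYP-D3(BJ)/def2-SVP, in gas phase. Every other level below is a single point on those geometries. Two questions stay open: how high is the barrier at each level, and by how much does the number differ from level to level?

Take the geometry's own level to begin with. The level is B3LYP-D3(BJ)/def2-SVP in the gas phase, the energies are given in electronic energy and a barrier is counted from the separated molecules, unless something else is named. For this saddle point the calculation finds a barrier of 6.1 kcal/mol at B3LYP-D3(BJ)/def2-SVP in the gas phase, in electronic energy, above the separated molecules. The step as a whole carries a reaction energy of -51.7 kcal/mol at B3LYP-D3(BJ)/def2-SVP in the gas phase, in electronic energy, between the separate, relaxed molecules of the two sides.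

What do the same structures give once the dispersion term is taken out? Next in line stands a barrier of 13.6 kcal/mol at B3LYP/def2-SVP//B3LYP-D3(BJ)/def2-SVP in the gas phase, in electronic energy, above the separated molecules. Beside it stands a reaction energy of -44.8 kcal/mol at B3LYP/def2-SVP//B3LYP-D3(BJ)/def2-SVP in the gas phase, in electronic energy, between the separate, relaxed molecules of the two sides. At B3LYP-D3(BJ)/def2-SVP, in electronic energy, the D3(BJ) dispersion term lowers the barrier, counted from the separated molecules, by 7.5 kcal/mol.

One question remains: what does a different functional with a different basis set give on these geometries? The saddle point now carries a barrier of 12.6 kcal/mol at ωB97M-V/def2-TZVP//B3LYP-D3(BJ)/def2-SVP in the gas phase, in electronic energy, above the separated molecules. The step as a whole comes to a reaction energy of -51.5 kcal/mol at ωB97M-V/def2-TZVP//B3LYP-D3(BJ)/def2-SVP in the gas phase, in electronic energy, between the separate, relaxed molecules of the two sides. In electronic energy in the gas phase, the change from B3LYP-D3(BJ)/def2-SVP to ωB97M-V/def2-TZVP//B3LYP-D3(BJ)/def2-SVP raises the barrier, counted from the separated molecules, by 6.5 kcal/mol.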